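How do I read this step, starting from the molecules themselves?

The groups at the reacting atoms are the place to begin, and the drawing has them: `CC(C)(F)[C:7]#[CH:2].C[BH:3]C>>CC(C)(F)[C:7](=[CH2:2])[B:3](C)C`. The step drawn here, read from left to right, is a hydroboration of an alkyne by a free monomeric borane, boron and hydrogen adding to one side over four centres. On the left, `CC(C)(F)[C:7]#[CH:2]` is a terminal alkyne with its triple bond between C7 and C2. C2 is the end of the chain and carries one hydrogen; C7 is attached to a saturated carbon bearing a fluorine and two methyl groups. The other molecule, `C[BH:3]C`, is the borane: B3 carries two methyl groups and H3. On the right stands a single molecule, `CC(C)(F)[C:7](=[CH2:2])[B:3](C)C`, an alkenyl borane. Two bonds are new there: C7-B3 joins the boron to the substituted alkyne carbon, and C2-H3 puts the hydrogen from boron on the terminal carbon, which now bears two hydrogens. B3-H3 is gone. C7-C2, triple on the left, is drawn double on the right.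

Throughout this class two molecules become one; everything here is at B3LYP-D3(BJ)/def2-SVP in the gas phase, the geometries and harmonic frequencies too; both reaction energies are differences between the separate, relaxed molecules of the two sides, product side less reactant side; free energies are for ideal gases at 298.15 K, each species at 1 atm. The correction of this step is +16.1 kcal/mol: its reaction energy is -54.9 kcal/mol in electronic energy and -38.8 kcal/mol in free energy. The entropy term alone comes to +12.4 kcal/mol: the product is one molecule where two moved and turned freely, and that motion is now vibration; zero-point energy and thermal enthalpy make up the other +3.7 kcal/mol of the correction. Taking every class together, over 22,021 computed steps in which two molecules become one, none larger than 28 non-hydrogen atoms, the corrections have their median at +18.1 kcal/mol; +16.1 kcal/mol to +19.7 kcal/mol holds four in five; for a similar step of a class not counted here: add 18.1 kcal/mol to its electronic reaction energy; margin 2.0 kcal/mol. The margin is too narrow for some kinds of joining, though, whose correction is only about 15 kcal/mol. In this one class 104 steps are counted: median correction +15.4 kcal/mol, four fifths of them between +13.8 kcal/mol and +16.6 kcal/mol; this step lies inside that range. Knowing the class sharpens the estimate: add 15.4 kcal/mol to the electronic reaction energy of a further step to reach the one in free energy, margin 1.6 kcal/mol, that range's farthest reach from its median; what the margin covers is the correction's spread, not the error of a reaction energy. This step by the coarser rule: -36.8 kcal/mol, against -38.8 kcal/mol from the calculation, a gap of 2.0 kcal/mol, inside that rule's margin of 2.0 kcal/mol. With the class's median instead, -54.9 kcal/mol plus 15.4 kcal/mol makes -39.5 kcal/mol, 0.7 kcal/mol away from the computed -38.8 kcal/mol, inside the class's margin of 1.6 kcal/mol; of the two the class's rule lands nearer.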